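`C/[C:1]([CH3:6])=[CH:3]/[CH:9]=[N:5]/C1CC1>>C[C:1](=[CH2:6])/[CH:3]=[CH:9]\[NH:5]C1CC1`

`C/[C:1]([CH3:6])=[CH:3]/[CH:9]=[N:5]/c1cc(F)cc(F)c1>>C[C:1](=[CH2:6])/[CH:3]=[CH:9]\[NH:5]c1cc(F)cc(F)c1`

The two reactions drawn here belong to one class: read from left to right, each is a [1,5] sigmatropic shift of hydrogen from a methyl group, cis to the imine carbon and facing the lone pair of nitrogen, to the nitrogen of a 1-azadiene, giving a dienamine.

Both members share one chain of reacting atoms. C1 carries an unlabelled methyl group and the methyl carbon C6, which holds H6; a double bond joins C1 to C3, a single bond joins C3 to C9, and a double bond joins C9 to N5. In both members, H6-C6 breaks and H6-N5 forms in the same step. C6-C1 rises to a double bond, and C3-C9 rises to a double bond. C1-C3 drops to a single bond, and C9-N5 drops to a single bond. The one group that is changed sits directly on N5, an atom that receives a new bond, and it stays attached there throughout. In the cyclopropyl member this group is a saturated ring of three carbon atoms. In the 3,5-difluorophenyl member it is a benzene ring with two fluorine atoms, each meta to the point of attachment. Each group is bonded to N5 through a ring carbon. In each product, C6 is a terminal methylene carbon, the unlabelled methyl group remains on C1, and N5 bears the former H6, C9 and the group of its member.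

Two barriers that lie 1.0 kcal/mol or less apart count as too close to call; a barrier means, for both members, the height above the reactant at its lowest located minimum; the barriers are told at B3LYP-D3(BJ)/def2-SVP, in the gas phase, all of them; no structure is optimised anew for the other kind of energy: geometries and harmonic frequencies are those of B3LYP-D3(BJ)/def2-SVP; the free energies are for 298.15 K, each molecule taken as an ideal gas at 1 atm.

The barriers in electronic energy are 28.6 kcal/mol for the cyclopropyl member and 25.1 kcal/mol for the 3,5-difluorophenyl member; the 3,5-difluorophenyl member's is the lower by 3.5 kcal/mol.

In free energy the barrier is 26.4 kcal/mol for the cyclopropyl member and 23.3 kcal/mol for the 3,5-difluorophenyl member; the 3,5-difluorophenyl member's is the lower by 3.1 kcal/mol.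

The change from electronic energy to free energy moves the cyclopropyl member's barrier by -2.2 kcal/mol and the 3,5-difluorophenyl member's by -1.8 kcal/mol; with its sign, as the 3,5-difluorophenyl member's barrier less the cyclopropyl member's, the gap reads -3.5 kcal/mol and then -3.1 kcal/mol: a move of 0.4 kcal/mol.

With 59 pairs of 47 reactions of this class counted, the median size of a barrier's move is 1.9 kcal/mol, that of a gap's move 0.4 kcal/mol; 0.9 kcal/mol or less holds for eight of ten gaps; counted over the 44 pairs whose gap is called in electronic energy: the same order in free energy in 44, the other order in none, too close to call in none; this pair is one of those counted.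

Where a further pair of the class comes in, the gap in free energy is estimated as the gap in electronic energy, plus or minus 0.9 kcal/mol in eight cases of ten; a single barrier is another matter: its median move, 1.9 kcal/mol, is at least twice the gap's, 0.4 kcal/mol; none of these numbers says how accurate the harmonic treatment is.

This pair's own move of the gap, 0.4 kcal/mol, lies within the 0.9 kcal/mol of eight in ten; the 3,5-difluorophenyl member has the lower barrier in electronic energy and in free energy alike: the order holds.

How often such an estimate holds was counted on some computed cases of the class; for further cases it may hold less often.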